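The structures of `O=c1o[cH:1][cH:9][cH:3][cH:5]1.C[C:7]([N+](=O)[O-])=[CH2:2]>>C[C@@:7]1([N+](=O)[O-])[C@H:5]2C(=O)O[C@H:1]([CH:9]=[CH:3]2)[CH2:2]1` place a nitro group and a methyl group on C7 of the alkene `[CH2:2]=[C:7](C)[N+](=O)[O-]`, whose other end, C2, is a methylene carbon. The step drawn here, read from left to right, is a Diels-Alder reaction of a 2-pyrone with an alkene. In the pyrone `O=c1[cH:5][cH:3][cH:9][cH:1]o1`, C5 is bonded to the ring carbonyl carbon and C1 to the ring oxygen; each of these two carbons carries one hydrogen, and C3 and C9 link them on the other side of the ring. Two bonds form: C5-C7 joins the carbon beside the carbonyl to the substituted alkene carbon, and C1-C2 joins the carbon beside the ring oxygen to the methylene end. C7-C2 drops to a single bond, as do C5-C3 and C9-C1, while C3-C9 rises to a double bond. The product `C[C@:7]1([N+](=O)[O-])[CH2:2][C@H:1]2[CH:9]=[CH:3][C@@H:5]1C(=O)O2` contains a new six-membered carbon ring, made up of C1, C9, C3, C5, C7 and C2, and the ester link spans this ring from C1 to C5. C7 now bears the nitro group, the methyl group, C5 and C2. Barriers from the separated molecules, in electronic energy, in the gas phase, on geometries optimised at B3LYP-D3(BJ)/def2-SVP. This step's barrier reads 12.0 kcal/mol at B3LYP-D3(BJ)/def2-SVP and 17.3 kcal/mol at ωB97M-V/def2-TZVP, a move by +5.3 kcal/mol. In its class, 180 steps computed alike, the same change comes to +4.7 kcal/mol in the median and to between +3.9 kcal/mol and +6.2 kcal/mol in eight of ten: this step lies inside that span. For a next step of this class computed alike: add the class's median to the barrier at B3LYP-D3(BJ)/def2-SVP and allow for 1.5 kcal/mol: in eight of ten or more of these steps the sum lay that near the barrier at ωB97M-V/def2-TZVP. If nothing is added, this step's barrier at B3LYP-D3(BJ)/def2-SVP is 5.3 kcal/mol off the one at ωB97M-V/def2-TZVP; adding the median gives 16.7 kcal/mol and leaves 0.6 kcal/mol: within the allowance. The 180 steps counted include this step.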